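`Clc1ccccc1[C@H:2]([CH:9]=[CH2:5])[S:4][C:6]#[N:7]`

On the carbon C2 of the reactant sit a chlorophenyl ring, a hydrogen, the sulfur atom S4 and a vinyl group made up of C9 and C5. S4 is also bonded to C6, and C6 carries N7 in the cyano group. The step as drawn is `Clc1ccccc1[C@H:2]([CH:9]=[CH2:5])[S:4][C:6]#[N:7]>>Clc1ccccc1/[CH:2]=[CH:9]\[CH2:5][N:7]=[C:6]=[S:4]`.

The step drawn here, read from left to right, is a [3,3]-sigmatropic rearrangement of an allylic cyanate or thiocyanate to an isocyanate or isothiocyanate.

N7-C5 forms and S4-C2 breaks. In the drawn structures C2-C9 and S4-C6 rise to double bonds, C9-C5 drops to a single bond and C6-N7 drops from a triple to a double bond.

From the structures one would expect both bond changes to run through one cyclic transition state, and the path should then have a single stage. The forecaster reasoned that the ring on C2 would stabilise positive or radical character at C2 and would conjugate with the new C2-C9 double bond. The forecaster thought the thiocyanate would be a good leaving unit and the nitrogen end of the cyano group a comparatively weak nucleophile. That should make S4-C2 the bond to change earlier, with N7-C5 lagging. It reasoned that the isothiocyanate arrangement and the conjugated alkene would favour the product. The forecaster concluded that an exothermic step through a cyclic saddle should have a central transition state. The forecaster reasoned that the ring on C2 should trim the barrier relative to a plain allylic case.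

Unless something else is named, an energy here is an electronic energy at B3LYP-D3(BJ)/def2-SVP in the gas phase and a barrier is counted from the minimum at the reactant end of the path. By bond order is meant the Wiberg bond order in the IAO basis.

The blind forecast that the path would run in one stage holds: the path has a single stage.

For S4-C2 and N7-C5 on the climb, 26% of the way along the stretch of the path in which the bonds change, the electronic energy at B3LYP-D3(BJ)/def2-SVP in the gas phase lies 12.2 kcal/mol above the minimum at the reactant end of the path; N7-C5 measures 2.68 Å (bond order 0.06), S4-C2 measures 2.35 Å (0.55).

Where does the transition state lie? 55% of the stretch of the path in which the bonds change lies before the transition state. The blind forecast that the transition state would be central holds: early or late is judged here by the bond orders: on average the two forming and breaking bonds have come 48% of their way at the transition state (early under 40%, late over 60%), which makes it central; the place on the way, in per cent of the stretch, is a second measure.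

How high is this saddle? Energies recomputed on the same geometries give a barrier that comes to 26.1 kcal/mol above the minimum at the reactant end of the path, in electronic energy at ωB97M-V/def2-TZVP//B3LYP-D3(BJ)/def2-SVP in the gas phase. The path itself has a barrier that comes to 15.9 kcal/mol above the minimum at the reactant end of the path, in electronic energy at B3LYP-D3(BJ)/def2-SVP in the gas phase. The blind forecast of 25.0 kcal/mol for the barrier in electronic energy above the minimum at the reactant end of the path at B3LYP-D3(BJ)/def2-SVP in the gas phase was 9.1 kcal/mol too high.

Do S4-C2 and N7-C5 change together or one after the other? The blind forecast that S4-C2 would change before N7-C5 along the path holds: along the path S4-C2 changes before N7-C5. In terms of progress, S4-C2 reaches half of its change at 36% of the stretch of the path in which the bonds change, and N7-C5 reaches half of its change at 71% of that stretch.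

Then, for the same two bonds, 98% of the way along the stretch of the path in which the bonds change, the electronic energy at B3LYP-D3(BJ)/def2-SVP in the gas phase lies 1.0 kcal/mol below the minimum at the reactant end of the path; N7-C5 measures 1.51 Å (bond order 0.89), S4-C2 measures 3.06 Å (0.02).

The path goes on beyond the point at 98% of that stretch: the energy there is still 13.7 kcal/mol above the minimum at the product end of the path. The step comes with a -14.7 kcal/mol reaction energy between the minima at the two ends of the path, in electronic energy at B3LYP-D3(BJ)/def2-SVP in the gas phase. This step's reaction energy is better taken from ωB97M-V/def2-TZVP, which on the same geometries gives -7.1 kcal/mol.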